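On seeing the two structures, the forecaster thought of a ring closure in which a four-carbon unit and a two-carbon unit would join at both ends in one event. The reaction as drawn is `Cl/[CH:3]=[CH:4]/[CH:7]=[CH2:8].NC(=O)[CH:9]=[CH2:1]>>NC(=O)[C@H:9]1[CH2:8][CH:7]=[CH:4][C@H:3](Cl)[CH2:1]1`. Before anything is asked of it, the names must be fixed: partner A is `[CH2:8]=[CH:7]/[CH:4]=[CH:3]/Cl`, which bears C3, C4, C7 and C8, and partner B is `[CH2:1]=[CH:9]C(N)=O`, which bears C1 and C9. Reading the drawing, C8-C9 forms and C3-C1 forms, and the product holds a six-membered ring that carries the chlorine on C3 and the amide group on C9.

The forecaster reasoned that the amide group would make the two-carbon unit the acceptor of the pair, and that the chlorine would act only weakly in either direction. It reasoned that the pairing of ends asked for would be the poorer match of orbital coefficients. The barrier was therefore expected to sit somewhat above that of the other pairing, though the forecaster thought that the method would pull it down again. For the geometry, the forecaster argued that the bond to the amide-bearing carbon should be the longer of the two new bonds, and that the other one should be tighter. The forecaster pictured both bonds as clearly partly made, so the transition state should stand central between the two sides.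

What has to be known first is the geometry of the saddle point, where the reacting atoms form a ring of six atoms in an exo arrangement, with the amide carbonyl group s-cis to the reacting double bond beside it. How long is the bond to the amide-bearing carbon there? The optimised structure has C8-C9 at 2.36 Å at the transition state. On that length, the forecast of 2.38 Å for C8-C9 was 0.02 Å too long, which counts as a hit. And the bond at the chlorine-bearing carbon? The same structure shows C3-C1 at 2.14 Å. The forecast of 2.18 Å for C3-C1 was 0.04 Å too long, which counts as a hit. For scale, the finished ring has C8-C9 at 1.54 Å at the product end of the path and C3-C1 at 1.53 Å.

Lengths alone do not say what the climb costs, so the next question is how high the saddle point stands. A convention is needed before any energy is quoted: energies are given in electronic energy at B3LYP-D3(BJ)/def2-SVP in the gas phase, unless something else is named, and a barrier is counted from the separated molecules. Does the answer depend on the method applied to the same structures? One alternative yields a barrier in electronic energy above the separated molecules at B3LYP/6-31G(d)//B3LYP-D3(BJ)/def2-SVP in the gas phase that comes to 20.2 kcal/mol. Another yields a barrier in electronic energy above the separated molecules at ωB97M-V/def2-TZVP//B3LYP-D3(BJ)/def2-SVP in the gas phase that comes to 17.1 kcal/mol. What is that height made of at the level of the geometry itself? In the calculation, the 18.9 kcal/mol of electronic energy to distort partner A, the 9.0 kcal/mol of electronic energy to distort partner B and the electronic interaction energy of -17.2 kcal/mol between them add up to the barrier of 10.7 kcal/mol in electronic energy above the separated molecules at B3LYP-D3(BJ)/def2-SVP in the gas phase. As to the height, the blind forecast of 18.5 kcal/mol for the barrier in electronic energy above the separated molecules at B3LYP-D3(BJ)/def2-SVP in the gas phase was 7.8 kcal/mol too high.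

The remaining question is where along the way from reactants to product the saddle point stands. Lengths cannot answer that without a measure of bonding, and the measure has to be declared: charges are IAO charges and bond orders are Wiberg bond orders in the IAO basis. How far has each new bond come by that measure? By the computed bond orders, C8-C9 stands at 31% of its change in bond order at the transition state, and C3-C1 stands at 40% of its change in bond order. For the pair, the two forming bonds have made 35% of their change in bond order on average. Concerning the place of the saddle point, the blind forecast that the transition state would be central does not hold: the transition state is early.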